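As drawn in `CC(C)O[C:7](=[CH2:9])[CH2:4][O:1][C:3]#[N:8]>>CC(C)O[C:7]([CH2:9][N:8]=[C:3]=[O:1])=[CH2:4]`, an isopropoxy group sits on C7, the middle carbon of the allyl unit, and its oxygen is the one substituent on that carbon. C9 is a terminal methylene carbon, doubly bonded to C7 and carrying hydrogens alone. C4 is the other methylene carbon, singly bonded to C7 and bearing O1 of the cyanate group. In that group O1 is joined to C3, and C3 is triply bonded to the terminal nitrogen N8. The reactant is at once an enol ether and a cyanate. In the one step drawn, N8-C9 forms and O1-C4 breaks, and the reacting atoms O1, C3, N8, C9, C7 and C4 form a ring of six atoms at the transition state. C3-O1 rises to a double bond, and N8-C3 goes from a triple to a double bond. C4-C7 rises to a double bond, and C7-C9 drops to a single bond. The product is an isocyanate: C9 now bears N8, and C4 is now the terminal methylene carbon of the enol ether. Of this reaction's class 34 reactions are computed by us and summarised on a card (the numbers of one class's reactions, counted together); each is, as drawn, a [3,3]-sigmatropic rearrangement of an allylic cyanate or thiocyanate to an isocyanate or isothiocyanate; without exception they start from an allyl cyanate. From member to member of the card the group on the middle allyl carbon of the cyanate changes; as drawn they differ in nothing else. The setting: electronic energy, ωB97M-V/def2-TZVP//B3LYP-D3(BJ)/def2-SVP, the gas phase; a barrier is measured from the minimum at the reactant end of the path. 20.0 kcal/mol is the card's median barrier, and 18.8 kcal/mol to 23.4 kcal/mol holds eight of ten of its barriers. On its own members, one left out at a time, the card's estimate errs by 1.3 kcal/mol on the mean and stays within two kcal/mol for 79% of them. The estimate for this reaction is 20.0 kcal/mol: the median of the members beside it. The barrier that the calculation finds for this reaction is 23.6 kcal/mol. That lies over the upper end of the span of the card's middle eight tenths. The estimate missed by 3.6 kcal/mol, too low; that is larger than the card's mean error of 1.3 kcal/mol. At the saddle point, eight of ten of the card's reactions show N8-C9 at 2.33 Å to 2.44 Å; estimate 2.41 Å, calculation 2.41 Å; eight of ten of the card's reactions show O1-C4 at 1.97 Å to 2.07 Å; estimate 2.02 Å, calculation 2.08 Å.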